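`O=S(=O)(c1ccccc1)[CH:4]=[N+:5]=[N-:7].N#CC[C:1]#[CH:2]>>N#CC[C:1]1=[CH:2][N:7]=[N:5][C@H:4]1S(=O)(=O)c1ccccc1`

`O=S(=O)(c1ccccc1)[CH:4]=[N+:5]=[N-:7].FC(F)[C:1]#[CH:2]>>O=S(=O)(c1ccccc1)[C@@H:4]1[N:5]=[N:7][CH:2]=[C:1]1C(F)F`

As drawn, from left to right, either reaction is a 1,3-dipolar cycloaddition of a diazo compound to an alkyne.

Both the cyanomethyl member and the difluoromethyl member start from one and the same diazo compound: C4 carries a hydrogen and a phenylsulfonyl group and is double-bonded to N5, which is double-bonded in turn to the end nitrogen N7. As drawn, N5 has the formal positive charge and N7 the formal negative charge. The partner in each case is a terminal alkyne: C1 and C2 are joined by a triple bond, and C2 carries a hydrogen. In both members two bonds form, C4-C1 and N7-C2. No bond breaks as drawn, and no atom leaves. C4-N5 drops to a single bond, and the triple bond between C1 and C2 becomes a double bond. N5 and N7 are drawn double-bonded on both sides of the arrow. The one group that is changed sits directly on C1, an atom that gains a bond: a cyanomethyl group in the cyanomethyl member, a difluoromethyl group in the difluoromethyl member. Each product is a five-membered ring of C1, C2, N7, N5 and C4. In that ring C4 keeps its hydrogen and its phenylsulfonyl group, and the changed group stays on C1.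

No structure is optimised anew for either level: the geometries are those of B3LYP-D3(BJ)/def2-SVP; the two barriers have the same kind of zero: the separated molecules; the barriers are given in electronic energy, in the gas phase; gaps of 1.0 kcal/mol or less are left uncalled.

The cyanomethyl member comes to a barrier of 20.8 kcal/mol at B3LYP/def2-SVP, the difluoromethyl member to one of 17.7 kcal/mol, a gap of 3.1 kcal/mol with the difluoromethyl member as the lower.

At B3LYP-D3(BJ)/def2-SVP the calculation gives 9.0 kcal/mol for the cyanomethyl member and 8.0 kcal/mol for the difluoromethyl member; at 1.0 kcal/mol apart the two are too close to call.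

The barriers move by -11.8 kcal/mol for the cyanomethyl member and by -9.7 kcal/mol for the difluoromethyl member between B3LYP/def2-SVP and B3LYP-D3(BJ)/def2-SVP: the gap (the difluoromethyl member's barrier less the cyanomethyl member's) goes from -3.1 kcal/mol to -1.0 kcal/mol and so moves by 2.1 kcal/mol.

Over 327 counted pairs, made of 313 reactions of this class, barriers move by 6.9 kcal/mol in the median, gaps by 0.7 kcal/mol, each taken without its sign; in eight of ten pairs the gap moves by 1.8 kcal/mol at most; 238 of the pairs have a gap that is called at B3LYP/def2-SVP: at B3LYP-D3(BJ)/def2-SVP the order is kept in 184 of these, turned round in 11 and too close to call in 43; this pair is one of those counted.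

Should a further pair of this class come up, what the gap is at B3LYP/def2-SVP serves as the estimate at B3LYP-D3(BJ)/def2-SVP, and eight of ten stay within 1.8 kcal/mol of that; a barrier by itself moves by 6.9 kcal/mol in the median, at least twice as far as a gap (0.7 kcal/mol); what is counted is what the change of level does to a pair's gap, not the error of either level.

With 2.1 kcal/mol, the move of this pair's gap lies beyond the allowance of 1.8 kcal/mol; the difluoromethyl member has the lower barrier at B3LYP/def2-SVP; at B3LYP-D3(BJ)/def2-SVP the two are too close to call.

How often such an estimate holds was counted on some computed cases of the class; for further cases it may hold less often.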